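`COC(=O)C[N+:7](=[CH2:2])[O-:3].O=[N+]([O-])/[CH:4]=[CH:1]/C(F)(F)F`

Five reacting atoms make up the ring that matters in this step: C2, N7 and O3 from the nitrone, C4 and C1 from the alkene. Here is the reaction as drawn: `COC(=O)C[N+:7](=[CH2:2])[O-:3].O=[N+]([O-])/[CH:4]=[CH:1]/C(F)(F)F>>COC(=O)C[N:7]1[CH2:2][C@@H:4]([N+](=O)[O-])[C@H:1](C(F)(F)F)[O:3]1`. The step drawn here, read from left to right, is a 1,3-dipolar cycloaddition of a nitrone to an alkene.

Going through the left side, the nitrone `[CH2:2]=[N+:7]([O-:3])CC(=O)OC` has C2 as a bare methylene end, double-bonded to N7. N7 carries the formal plus charge, and O3, attached to it, carries the formal minus charge. The third substituent on N7 is a methylene group linked to the ester group, and that side chain takes part in none of the bond changes as drawn. The partner `O=[N+]([O-])/[CH:4]=[CH:1]/C(F)(F)F` has C4 bearing the nitro group and C1 bearing the trifluoromethyl group, with C4-C1 as its double bond. On the right side, `COC(=O)C[N:7]1[CH2:2][C@@H:4]([N+](=O)[O-])[C@H:1](C(F)(F)F)[O:3]1` has N7, C2, C4, C1 and O3 in a five-membered ring, the formal charges on N7 and O3 are gone, and C4 and C1 are drawn with a defined configuration.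

Two bonds form, C2-C4 and O3-C1. So the methylene end goes to the carbon with the nitro group, and the oxygen goes to the carbon with the trifluoromethyl group. C2-N7 drops to a single bond, and so does C4-C1. N7-O3 is drawn single on both sides. The transition state in this calculation is endo, with the nitro group as the reference group.

Conventions, for later me: the level is B3LYP-D3(BJ)/def2-SVP in the gas phase, the energies are given in electronic energy and a barrier is counted from the complex of the two partners, unless something else is named. The bond orders are of Wiberg's kind, in the IAO basis and the charges are IAO charges.

Now the pairs that have to join, C2 with C4 and O3 with C1: 1% of the way along the stretch of the path in which the bonds change, the electronic energy at B3LYP-D3(BJ)/def2-SVP in the gas phase lies 1.1 kcal/mol above the complex of the two partners; C2-C4 measures 2.75 Å (bond order 0.07), O3-C1 measures 2.30 Å (0.15).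

Where does the transition state lie? The transition state comes at 47% of the stretch of the path in which the bonds change.

How high is the barrier at that saddle point? The calculation gives a 6.7 kcal/mol barrier above the complex of the two partners, in electronic energy at B3LYP-D3(BJ)/def2-SVP in the gas phase. Right beside it stands an 8.0 kcal/mol barrier above the complex of the two partners, in electronic energy at ωB97M-V/def2-TZVP//B3LYP-D3(BJ)/def2-SVP in the gas phase.

Is this transition state early or late? Early or late is judged here by the bond orders: on average the two forming bonds have come 38% of their way at the transition state (early under 40%, late over 60%), which makes it early; the place on the way, in per cent of the stretch, is a second measure. Along the path the bonds change in one stage.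

Back to C2-C4 and O3-C1, beyond the saddle point: 75% of the way along the stretch of the path in which the bonds change, the electronic energy at B3LYP-D3(BJ)/def2-SVP in the gas phase lies 3.8 kcal/mol below the complex of the two partners; C2-C4 measures 1.88 Å (bond order 0.71), O3-C1 measures 1.61 Å (0.80). The point at 75% of that stretch is not the path's end: its energy stands 19.7 kcal/mol above the minimum at the product end of the path. The step has a -23.5 kcal/mol reaction energy between the minima at the two ends of the path, in electronic energy at B3LYP-D3(BJ)/def2-SVP in the gas phase.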